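`C=C/[CH:7]=[C:1](c1ccc(Br)cc1)\[CH:5]=[CH:4]/[CH3:2]`

A para-bromophenyl group sits on C1 and a vinyl group sits on C7 in the reaction `C=C/[CH:7]=[C:1](c1ccc(Br)cc1)\[CH:5]=[CH:4]/[CH3:2]>>C=C[CH2:7]/[C:1](c1ccc(Br)cc1)=[CH:5]\[CH:4]=[CH2:2]`. As drawn, from left to right, this step is a [1,5]-sigmatropic hydrogen shift.

What is the reactant? It is an open-chain conjugated triene. The vinyl group leads into the double bond between C7 and C1, and that one leads on through a single bond to the double bond between C5 and C4. A methyl group closes the chain. C7 carries one hydrogen besides the vinyl group, C1 carries no hydrogen, and C5 and C4 carry one hydrogen each. The methyl carbon is C2, and H2 is one of its three hydrogens. The C4-C5 double bond is drawn cis, with C1 and C2 on the same side of it.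

Which atoms take part? Five carbons in a row, C2, C4, C5, C1 and C7, and the hydrogen H2. The benzene ring, its bromine and the vinyl group on C7 stand outside the changes, as drawn on both sides.

Which bonds change? H2-C2 breaks and H2-C7 forms. Along the chain, C2-C4 rises to a double bond and C5-C1 rises to a double bond. C4-C5 drops to a single bond and C1-C7 drops to a single bond.

What is new in the product? The double bonds C2-C4 and C5-C1 now make a conjugated diene with a methylene end at C2. C7, with two hydrogens, links the vinyl group to C1, which still bears the para-bromophenyl group.

Electronic energies in the gas phase, barriers from the reactant at its lowest located minimum; both levels on geometries from B3LYP-D3(BJ)/def2-SVP. The barrier of this step: 38.8 kcal/mol at B3LYP/def2-SVP; 37.5 kcal/mol at B3LYP-D3(BJ)/def2-SVP; the move, -1.3 kcal/mol. In its class, 502 steps computed alike, the same change comes to -1.2 kcal/mol in the median and to between -2.9 kcal/mol and +0.6 kcal/mol in eight of ten: this step lies inside that span. In eight of ten or more of these steps the class's median, added to the barrier at B3LYP/def2-SVP, gave the barrier at B3LYP-D3(BJ)/def2-SVP to within 1.8 kcal/mol: on a next step of the class computed alike allow for that much. This step's own sum, 37.6 kcal/mol, misses its barrier at B3LYP-D3(BJ)/def2-SVP by 0.1 kcal/mol: within the allowance.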